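`c1ccc(O[C:2]([CH:9]=[C:8]=[O:6])=[O:4])cc1.COC(=O)[CH:10]=[O:7]`

Phenoxy on C2 and a methyl ester on C10: those are the groups I look for beside the reacting atoms when I read the drawing, `c1ccc(O[C:2]([CH:9]=[C:8]=[O:6])=[O:4])cc1.COC(=O)[CH:10]=[O:7]>>COC(=O)[C@H:10]1[O:4][C:2](Oc2ccccc2)=[CH:9][C:8](=[O:6])[O:7]1`. As drawn, from left to right, this step is a [4+2] cycloaddition of an alpha-oxoketene with a carbonyl compound to a 1,3-dioxin-4-one.

The left-hand partner is a three-carbon chain. C2 is a carbonyl carbon, double-bonded to O4 and carrying the phenoxy group. Its neighbour C9 bears one hydrogen and is double-bonded to C8, and C8 is double-bonded to O6. The ketene part of the molecule is C9, C8 and O6. The other partner is methyl glyoxylate, an aldehyde whose carbon C10 bears one hydrogen, is double-bonded to O7 and is joined directly to the carbonyl carbon of the methyl ester.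

The product carries a new ring of six atoms. Its ring atoms in sequence are C10, O4, C2, C9, C8 and O7. Two bonds are new: O4-C10 forms and C8-O7 forms. No bond is lost outright in the drawing; the other changes are changes of bond order. C2-C9 rises to a double bond. O4-C2 drops to a single bond, C9-C8 drops to a single bond and C10-O7 drops to a single bond. In the product, C2 carries two oxygens, O4 and the phenoxy oxygen. C8 is a ring carbonyl carbon, bonded to O7 and to O6. C10 carries O4, O7, its hydrogen and the ester group, four different substituents, and the product is drawn as one mirror-image form at that centre.

The geometries come from B3LYP-D3(BJ)/def2-SVP and stay the same at both levels; by reaction energy is meant the difference between the separate, relaxed molecules of the two sides; the energies are electronic, in the gas phase. For this step the calculation gives a reaction energy of -17.5 kcal/mol at B3LYP/def2-SVP and of -24.7 kcal/mol at B3LYP-D3(BJ)/def2-SVP; the shift is -7.2 kcal/mol. Among the 473 steps counted for this class, shifts run from -7.6 kcal/mol to -4.3 kcal/mol in eight cases of ten, with a median of -6.1 kcal/mol; among those counted, this step lies inside that span. With a further step of this class in hand, the reaction energy at B3LYP-D3(BJ)/def2-SVP is estimated as the one at B3LYP/def2-SVP less 6.1 kcal/mol, allowing 1.8 kcal/mol (how far the span above reaches from its median); that margin is on the change of level alone. This step by the rule: -17.5 kcal/mol less 6.1 kcal/mol comes to -23.6 kcal/mol; at B3LYP-D3(BJ)/def2-SVP the calculation gives -24.7 kcal/mol, a gap of 1.1 kcal/mol, inside the margin.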